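The reaction `C[SiH:1](C)[O:3]/[C:7](C(F)(F)F)=[CH:5]\[C:6](c1ccccn1)=[O:9]>>C[SiH:1](C)[O:9]/[C:6](c1ccccn1)=[CH:5]\[C:7](C(F)(F)F)=[O:3]` starts with silicon atom Si1, which carries two methyl groups and a hydrogen and sits on O3. O3 is bonded to C7, which also bears the trifluoromethyl group. C7 is joined through C5 to C6, which bears the pyridyl ring and the carbonyl oxygen O9. The step drawn here, read from left to right, is a 1,5-shift of a silyl group between the two oxygens of a silyl enol ether of a 1,3-dicarbonyl compound. In the same step O9-Si1 forms and O3-Si1 breaks, C6-C5 and C7-O3 each rise to a double bond, and O9-C6 and C5-C7 each drop to a single bond.

From the structures, silicon should pass between the two oxygens in one intramolecular move through a cyclic arrangement, bonded to both at once. The forecaster reasoned that the chain from O3 to O9 is already held in place for this. The forecaster judged that silicon should tolerate the extra bond, and it reasoned that the two methyl groups and the hydrogen leave room at silicon.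

For the balance between the two sides, the trifluoromethyl group would drain density from the enol ether double bond of the reactant. The pyridyl ring should stabilise the enol ether double bond of the product, and the trifluoromethyl group would destabilise the new carbonyl there. The forecaster concluded that these effects largely cancel. It pictured the ring nitrogen close to silicon in the product, and it expected weak donation to tip the balance slightly toward the product.

For the energies, energies are given in electronic energy at ωB97M-V/def2-TZVP//B3LYP-D3(BJ)/def2-SVP in the gas phase, unless something else is named, and a barrier is counted from the reactant at its lowest located minimum. The calculation arrives at a barrier of 9.7 kcal/mol in electronic energy above the reactant at its lowest located minimum at ωB97M-V/def2-TZVP//B3LYP-D3(BJ)/def2-SVP in the gas phase. The blind forecast of 18.0 kcal/mol for the barrier in electronic energy above the reactant at its lowest located minimum at ωB97M-V/def2-TZVP//B3LYP-D3(BJ)/def2-SVP in the gas phase was 8.3 kcal/mol too high. A second starting point lies on the path itself, and it yields a barrier of 9.9 kcal/mol in electronic energy above the minimum at the reactant end of the path at ωB97M-V/def2-TZVP//B3LYP-D3(BJ)/def2-SVP in the gas phase.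

Next comes the level of theory. On the geometries optimised at B3LYP-D3(BJ)/def2-SVP, the saddle point's and those of the minima on both sides, the barrier in electronic energy above the reactant at its lowest located minimum in the gas phase comes to 9.3 kcal/mol at B3LYP-D3(BJ)/def2-SVP, 11.5 kcal/mol at M06-2X/def2-TZVP, 8.0 kcal/mol at PBE0-D3(BJ)/def2-TZVP, 11.5 kcal/mol at ωB97X-D/6-311+G(d,p) and 9.7 kcal/mol at ωB97M-V/def2-TZVP. Taking the levels in turn, set against B3LYP-D3(BJ)/def2-SVP, M06-2X/def2-TZVP//B3LYP-D3(BJ)/def2-SVP raises the barrier, counted from the reactant at its lowest located minimum, by 2.2 kcal/mol, both in electronic energy in the gas phase. In the same comparison, set against B3LYP-D3(BJ)/def2-SVP, ωB97X-D/6-311+G(d,p)//B3LYP-D3(BJ)/def2-SVP raises the barrier, counted from the reactant at its lowest located minimum, by 2.2 kcal/mol, both in electronic energy in the gas phase. Finally, set against B3LYP-D3(BJ)/def2-SVP, PBE0-D3(BJ)/def2-TZVP//B3LYP-D3(BJ)/def2-SVP lowers the barrier, counted from the reactant at its lowest located minimum, by 1.3 kcal/mol, both in electronic energy in the gas phase.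

Continuum solvent models come last. Going from the gas phase to a conductor-like polarizable continuum model of acetonitrile at B3LYP-D3(BJ)/def2-SVP, in electronic energy, moves the barrier, counted from the reactant at its lowest located minimum, by 0.1 kcal/mol, which counts as about the same, and going from the gas phase to the SMD (solvation model based on density) continuum model of acetonitrile at B3LYP-D3(BJ)/def2-SVP, in electronic energy, moves the barrier, counted from the reactant at its lowest located minimum, by 0.4 kcal/mol, which counts as about the same. With the second solvent, going from the gas phase to a conductor-like polarizable continuum model of toluene at B3LYP-D3(BJ)/def2-SVP, in electronic energy, moves the barrier, counted from the reactant at its lowest located minimum, by 0.1 kcal/mol, which counts as about the same, and going from the gas phase to the SMD (solvation model based on density) continuum model of toluene at B3LYP-D3(BJ)/def2-SVP, in electronic energy, moves the barrier, counted from the reactant at its lowest located minimum, by 0.2 kcal/mol, which counts as about the same.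

The step closes with a reaction energy in electronic energy between the minima at the two ends of the path at ωB97M-V/def2-TZVP//B3LYP-D3(BJ)/def2-SVP in the gas phase that comes to 2.0 kcal/mol. The calculation also reports a reaction energy in electronic energy between the minima at the two ends of the path at B3LYP-D3(BJ)/def2-SVP in the gas phase that comes to 0.9 kcal/mol. It records a reaction energy in electronic energy between the separate, relaxed molecules of the two sides at ωB97M-V/def2-TZVP//B3LYP-D3(BJ)/def2-SVP in the gas phase that comes to 1.8 kcal/mol. As for the balance of the two sides, the blind forecast of -2.0 kcal/mol for the reaction energy in electronic energy between the separate, relaxed molecules of the two sides at ωB97M-V/def2-TZVP//B3LYP-D3(BJ)/def2-SVP in the gas phase was 3.8 kcal/mol too low.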